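`C/[CH:5]=[N:1]/[CH:9](C)[C:8](=O)O`

Three bonds carry this step as drawn: C5-H5 breaks, C9-C8 breaks, and C8-H5 forms. The starting material is the imine `C/[CH:5]=[N:1]/[CH:9](C)[C:8](=O)O`, in which C5 bears H5 and is doubly bonded to N1, while N1 is singly bonded to C9, the carbon that holds a methyl group and the carboxyl carbon C8. The carboxyl group departs from C9 and takes H5 with it, so that C8 ends up with a hydrogen where it once had a carbon neighbour; the result is `O=[CH:8]O`. The remaining fragment is `C[C-:5]=[N+:1]=[CH:9]C`, drawn with a negative formal charge on C5, a positive one on N1, and double bonds from N1 to both carbon neighbours. In the drawn structures C9-N1 rises to a double bond. The whole change reads `C/[CH:5]=[N:1]/[CH:9](C)[C:8](=O)O>>C[C-:5]=[N+:1]=[CH:9]C.O=[CH:8]O`.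

The saddle point and the minima on both sides of it were optimised at B3LYP-D3(BJ)/def2-SVP, and each other level discussed below is a single point on those geometries. Two questions are open. How high is the barrier for a step that cuts two bonds and leaves a charge-separated fragment? And by how much does that number differ among the three levels at hand?

A convention is needed at this point: what follows is electronic energy at B3LYP-D3(BJ)/def2-SVP in the gas phase wherever nothing else is named, with each barrier counted from the minimum at the reactant end of the path.

The shifts are taken up ahead of the absolute values. For the same set of stationary points, set against B3LYP-D3(BJ)/def2-SVP, M06-2X/def2-TZVP//B3LYP-D3(BJ)/def2-SVP raises the barrier, counted from the minimum at the reactant end of the path, by 5.6 kcal/mol, both in electronic energy in the gas phase. Turning to the third level, set against B3LYP-D3(BJ)/def2-SVP, ωB97M-V/def2-TZVP//B3LYP-D3(BJ)/def2-SVP raises the barrier, counted from the minimum at the reactant end of the path, by 6.4 kcal/mol, both in electronic energy in the gas phase.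

What these differences show is limited to this one saddle point and these three levels; which value is to be trusted is left open here. As for the absolute values, the barrier in electronic energy above the minimum at the reactant end of the path in the gas phase, always with the saddle point and the minima on both sides as optimised at B3LYP-D3(BJ)/def2-SVP, comes to 73.5 kcal/mol at B3LYP-D3(BJ)/def2-SVP, 79.0 kcal/mol at M06-2X/def2-TZVP and 79.9 kcal/mol at ωB97M-V/def2-TZVP.

The reaction energies are a separate matter, counted between the two end minima of the path. At the geometry's own level the calculation yields a reaction energy in electronic energy between the minima at the two ends of the path at B3LYP-D3(BJ)/def2-SVP in the gas phase that comes to 44.4 kcal/mol. The second level in the sequence has a reaction energy in electronic energy between the minima at the two ends of the path at M06-2X/def2-TZVP//B3LYP-D3(BJ)/def2-SVP in the gas phase that comes to 48.5 kcal/mol. For the third, the result is a reaction energy in electronic energy between the minima at the two ends of the path at ωB97M-V/def2-TZVP//B3LYP-D3(BJ)/def2-SVP in the gas phase that comes to 50.4 kcal/mol.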